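The forecaster could see the structures and the bonds that change, and it could see no number of the calculation. The step as drawn is `CC(=O)/[CH:6]=[N+:3](\C)[CH2-:9].C/[CH:4]=[CH:1]/C=O>>CC(=O)[C@H:6]1[N:3](C)[CH2:9][C@@H:4](C)[C@@H:1]1C=O`.

As drawn, from left to right, this step is a 1,3-dipolar cycloaddition of an azomethine ylide to an alkene.

Partner A is `[CH2-:9]/[N+:3](C)=[CH:6]/C(C)=O`, which bears N3, C6 and C9, and partner B is `C/[CH:4]=[CH:1]/C=O`, which bears C1 and C4. In partner A, C6 carries the acetyl group and C9 is a bare methylene end. In partner B, C1 carries the formyl group and C4 carries the methyl group. Two bonds form, C6-C1 and C9-C4. The drawn product is a five-membered ring with one nitrogen in it.

What should happen at the two ends of the ylide? The forecaster reasoned that the acetyl group on C6 would pull electron density out of that end and would leave the nucleophilic character at C9. On partner B the formyl group should make C4 the electrophilic site. The forecaster expected a short C9-C4 and a long C6-C1 at the transition state.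

How high should the climb be? The forecaster reasoned that the acetyl group would raise the barrier, but that partner B would be a good acceptor and that the complex would be pre-organised. From this the forecaster guessed a figure for the climb above the complex.

And where should the transition state lie on the path? The forecaster inferred an early transition state because the leading bond should still be long and the other should be hardly begun. The strongly downhill step should point the same way.

Now the calculation, which runs along the exo path. The saddle point has a single imaginary frequency of 276i cm-1, and the path runs in one stage.

How long are the two forming bonds at the transition state? The calculation finds a C6-C1 distance of 2.67 Å at the transition state. The forecast of 2.60 Å for C6-C1 was 0.07 Å too short, which counts as a hit. The optimised structure has a C9-C4 distance of 2.27 Å. The forecast of 2.25 Å for C9-C4 was 0.02 Å too short, which counts as a hit. For scale, the ring closes with a C6-C1 distance of 1.54 Å at the product end of the path and a C9-C4 distance of 1.56 Å.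

How far have the bonds come in electronic terms? The charges are IAO charges and the bond orders are of Wiberg's kind, in the IAO basis, at B3LYP-D3(BJ)/def2-SVP. The bond order of C9-C4 at the transition state, 0.33, is larger than that of C6-C1, 0.15. C6-C1 has made 13% of its change in bond order at the transition state, and C9-C4 has made 31% of its change in bond order. The two forming bonds have made 22% of their change in bond order on average. The blind forecast that the transition state would be early holds: this is an early transition state.

What else moves at this point? Two bonds already present in the partners come next, with a bond order of 1.52 for C1-C4 at the transition state and a bond order of 1.34 for C9-N3. The imaginary mode divides its motion between the forming bonds: of the stretching of the two forming bonds in the imaginary mode, C9-C4 makes up 87%.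

Which way does electron density pass between the partners? The gap from the HOMO of partner A to the LUMO of partner B at B3LYP-D3(BJ)/def2-SVP, 3.6 eV, is smaller than the gap from the HOMO of partner B to the LUMO of partner A at B3LYP-D3(BJ)/def2-SVP, 5.4 eV. Partner A has given up 0.18 e of charge at the transition state, and partner B has taken up 0.18 e of charge at the transition state.

What remains is the energy. Energies are given in electronic energy at ωB97M-V/def2-TZVP//B3LYP-D3(BJ)/def2-SVP in the gas phase and a barrier is counted from the complex of the two partners, unless something else is named. Bending each partner into its shape at the saddle point has a price: the electronic distortion energy of partner A at B3LYP-D3(BJ)/def2-SVP in the gas phase, 6.9 kcal/mol, and that of partner B, 6.2 kcal/mol, are about the same. Against that price stands an electronic interaction energy of -18.1 kcal/mol between the two distorted partners at the transition state at B3LYP-D3(BJ)/def2-SVP in the gas phase. The whole step comes to a -47.1 kcal/mol reaction energy at ωB97M-V/def2-TZVP//B3LYP-D3(BJ)/def2-SVP in the gas phase, in electronic energy, between the minima at the two ends of the path. The climb itself comes out as a barrier of 5.7 kcal/mol at ωB97M-V/def2-TZVP//B3LYP-D3(BJ)/def2-SVP in the gas phase, in electronic energy, above the complex of the two partners. The blind forecast of 12.0 kcal/mol for the barrier in electronic energy above the complex of the two partners at ωB97M-V/def2-TZVP//B3LYP-D3(BJ)/def2-SVP in the gas phase was 6.3 kcal/mol too high.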